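How do this azide and this ring alkene join, and what does the path between them look like?

Let us take it slowly, and begin with nothing but the drawing. The reaction, with labels on the reacting atoms, is `N#Cc1ccc([N:8]=[N+:2]=[N-:3])cc1.O=C1NC(=O)[CH:7]=[CH:4]1>>N#Cc1ccc([N:8]2[N:2]=[N:3][C@H:7]3C(=O)NC(=O)[C@@H:4]23)cc1`. On the left, N8 is the azide nitrogen that carries the benzene ring, and that ring has a cyano group on the carbon opposite N8. N2 is the central nitrogen, with the formal positive charge, and N3 is the outer nitrogen, with the formal negative charge. In the other partner, C4 and C7 are the two ends of the carbon-carbon double bond. Each of them is bonded to a carbonyl carbon, and the two carbonyl groups are joined through a nitrogen bearing a hydrogen, which completes a ring of five atoms.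

Now compare the right side. N8-C4 forms and N3-C7 forms, so N8, N2, N3, C7 and C4 make up a new ring of five atoms. That new ring shares C4-C7 with the old one. C4-C7 drops to a single bond, and N8-N2 drops to a single bond. The cyano group and both carbonyl groups stay as drawn.

As drawn, from left to right, this step is a 1,3-dipolar cycloaddition of an azide to an alkene.

The drawing leaves open how the path runs. To follow it, we need to fix our terms. Throughout, the level is B3LYP-D3(BJ)/def2-SVP in the gas phase, the energies are given in electronic energy and a barrier is counted from the complex of the two partners, unless something else is named. Likewise, bond orders are Wiberg bond orders in the IAO basis and charges are IAO charges. The path runs in one stage.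

Watch the distances N8-C4 and N3-C7. Once 25% of the stretch of the path in which the bonds change lies behind, the electronic energy at B3LYP-D3(BJ)/def2-SVP in the gas phase has come to 12.5 kcal/mol above the complex of the two partners; N8-C4 measures 2.28 Å (bond order 0.15), N3-C7 measures 2.40 Å (0.14).

Where does the transition state lie? The transition state lies at 47% of the stretch of the path in which the bonds change.

How high is it? The calculation finds a 16.1 kcal/mol barrier at B3LYP-D3(BJ)/def2-SVP in the gas phase, in electronic energy, above the complex of the two partners. Beside that stands a 20.7 kcal/mol barrier at ωB97M-V/def2-TZVP//B3LYP-D3(BJ)/def2-SVP in the gas phase, in electronic energy, above the complex of the two partners.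

How far have the two forming bonds come there? Early or late is judged here by the bond orders: on average the two forming bonds have come 36% of their way at the transition state (early under 40%, late over 60%), which makes it early; the place on the way, in per cent of the stretch, is a second measure.

Do N8-C4 and N3-C7 change together or one after the other? Along the path N3-C7 and N8-C4 change together. N8-C4 reaches half of its change at 57% of the stretch of the path in which the bonds change, and N3-C7 reaches half of its change at 57% of that stretch.

Now look once more at N8-C4 and N3-C7. Once 97% of the stretch of the path in which the bonds change lies behind, the electronic energy at B3LYP-D3(BJ)/def2-SVP in the gas phase has come to 13.0 kcal/mol below the complex of the two partners; N8-C4 measures 1.57 Å (bond order 0.89), N3-C7 measures 1.59 Å (0.91). The path goes on beyond the point at 97% of that stretch: the energy there is still 7.6 kcal/mol above the minimum at the product end of the path. For the whole step, the calculation gives a reaction energy of -20.6 kcal/mol at B3LYP-D3(BJ)/def2-SVP in the gas phase, in electronic energy, between the minima at the two ends of the path.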